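`CCC[C:1]#[N+:6][S-:8].c1ccc([C:7]#[CH:9])nc1`

Every member starts from the same molecule, `CCC[C:1]#[N+:6][S-:8]`: C1 carries a propyl chain and is triply bonded to N6, which bears a formal positive charge, and N6 is joined to S8, which bears a formal negative charge. This nitrile sulfide meets a terminal alkyne in which C9 carries a hydrogen and C7 carries the group that varies. For the 2-pyridyl member the change is drawn as `CCC[C:1]#[N+:6][S-:8].c1ccc([C:7]#[CH:9])nc1>>CCC[c:1]1[n:6][s:8][cH:9][c:7]1-c1ccccn1`. The new bonds are C1-C7 and S8-C9, which tie the two ends of the nitrile sulfide to the two alkyne carbons. The isothiazole ring of the product has five atoms as drawn.

The varied group sits directly on C7, and the four members form two pairs. In `[CH:9]#[C:7]c1ccccn1` and `[CH:9]#[C:7]c1cccnc1`, C7 is bonded to a carbon of a pyridine ring. The ring nitrogen stands next to that carbon in the 2-pyridyl member and is separated from it by one ring carbon in the 3-pyridyl member. In `[CH:9]#[C:7]C(F)(F)F` and `[CH:9]#[C:7]C(F)F`, C7 is bonded to a saturated carbon, which carries three fluorines in the trifluoromethyl member and two fluorines and a hydrogen in the difluoromethyl member.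

From these structures the forecaster reasoned that the sulfur end of the dipole would act as the nucleophilic end. The barrier would then drop as the alkyne became a better acceptor with a lower empty orbital. The trifluoromethyl group should be the strongest inductive acceptor in the set, and it should give the lowest barrier. With one fluorine fewer and no conjugation, the difluoromethyl group was expected to activate the alkyne least and to give the highest barrier. The forecaster thought that both pyridyl rings would lower the empty orbital through conjugation, and that both members would fall between the two fluorinated groups. The forecaster argued that the nitrogen of the 2-pyridyl ring would reach the alkyne more directly than that of the 3-pyridyl ring, and that the 2-pyridyl member would lie below the 3-pyridyl one.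

For the energies, barriers are counted from the separated molecules; unless something else is named they are given in electronic energy, in the gas phase, at ωB97M-V/def2-TZVP//B3LYP-D3(BJ)/def2-SVP. The blind forecast that the barriers would rise in the order the trifluoromethyl member, the 2-pyridyl member, the 3-pyridyl member and the difluoromethyl member does not hold: in rising order of the barrier in electronic energy above the separated molecules at ωB97M-V/def2-TZVP//B3LYP-D3(BJ)/def2-SVP in the gas phase: the trifluoromethyl member, 5.7 kcal/mol, and the difluoromethyl member, 6.2 kcal/mol, about the same; the 2-pyridyl member, 7.6 kcal/mol; the 3-pyridyl member, 10.0 kcal/mol. Across the four alkynes the calculation gives a range of 4.3 kcal/mol between the lowest and the highest value of the barrier in electronic energy above the separated molecules at ωB97M-V/def2-TZVP//B3LYP-D3(BJ)/def2-SVP in the gas phase in the series.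

The next quantity is the reaction energy. In rising order of the reaction energy in electronic energy between the separate, relaxed molecules of the two sides at ωB97M-V/def2-TZVP//B3LYP-D3(BJ)/def2-SVP in the gas phase: the trifluoromethyl member, -92.0 kcal/mol; the difluoromethyl member, -89.7 kcal/mol; the 2-pyridyl member, -87.1 kcal/mol; the 3-pyridyl member, -84.4 kcal/mol. Does the reaction energy go along with the barrier here? Among the four members, in every pair that differs in both, the lower barrier in electronic energy above the separated molecules at ωB97M-V/def2-TZVP//B3LYP-D3(BJ)/def2-SVP in the gas phase goes with the lower reaction energy between the separate, relaxed molecules of the two sides.

Turning to the saddle points, the charges are IAO charges and the bond orders are of Wiberg's kind, in the IAO basis, at B3LYP-D3(BJ)/def2-SVP. Along the path, the transition state is early in all four members. On average the two forming bonds stand at 20% of their change in bond order at the transition state of the 2-pyridyl member, and on average the two forming bonds stand at 21% of their change in bond order at the transition state of the 3-pyridyl member. On average the two forming bonds stand at 18% of their change in bond order at the transition state of the trifluoromethyl member, and on average the two forming bonds stand at 19% of their change in bond order at the transition state of the difluoromethyl member. How evenly do the two forming bonds change? The pyridyl members have a synchronicity of 0.83 at the transition state of the 2-pyridyl member and a synchronicity of 0.82 at the transition state of the 3-pyridyl member. The fluorinated members have a synchronicity of 0.88 at the transition state of the trifluoromethyl member and a synchronicity of 0.93 at the transition state of the difluoromethyl member.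

The forming bond between sulfur and carbon can be measured directly. In rising order of the length of S8-C9 at the transition state: the 3-pyridyl member, 2.55 Å, and the 2-pyridyl member, 2.57 Å, about the same; the trifluoromethyl member, 2.66 Å, and the difluoromethyl member, 2.68 Å, about the same. Does the S8-C9 distance at the transition state go along with the barrier? Among the four members, in every pair that differs in both, the lower barrier in electronic energy above the separated molecules at ωB97M-V/def2-TZVP//B3LYP-D3(BJ)/def2-SVP in the gas phase goes with the longer S8-C9 distance at the transition state; in one further pair the barrier differs though that distance does not.

The charges are next, beginning at the sulfur atom: in rising order of the charge on S8 at the transition state: the difluoromethyl member, 0.02 e, and the 2-pyridyl member, 0.03 e, and the trifluoromethyl member, 0.03 e, about the same; the 3-pyridyl member, 0.06 e. On C7 the pyridyl members have C7 with a charge of -0.10 e at the transition state of the 2-pyridyl member and C7 with a charge of -0.09 e at the transition state of the 3-pyridyl member. The fluorinated members have C7 with a charge of -0.16 e at the transition state of the trifluoromethyl member and C7 with a charge of -0.14 e at the transition state of the difluoromethyl member. Does the charge on C7 at the transition state go along with the barrier? Among the four members, in every pair that differs in both, the lower barrier in electronic energy above the separated molecules at ωB97M-V/def2-TZVP//B3LYP-D3(BJ)/def2-SVP in the gas phase goes with the more negative charge on C7 at the transition state; in one further pair the barrier differs though that charge does not.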